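At the reactant end of the path stand two separate molecules, `COC[C:6]#[N+:5][N-:4]C` and `CS(=O)(=O)[C:8]#[N:2]`, and nothing about them is taken on trust except what the drawing shows. One molecule holds a chain of three atoms, C6, N5 and N4. C6-N5 is drawn as a triple bond, N5 bears a formal plus charge and N4 a formal minus charge. C6 carries the methoxymethyl group and N4 a methyl group. The other molecule holds the triple bond N2-C8. C8 carries the methylsulfonyl group, and N2 has no other neighbour. The labels let every atom be traced through the whole step, drawn here from left to right: `COC[C:6]#[N+:5][N-:4]C.CS(=O)(=O)[C:8]#[N:2]>>COC[c:6]1[n:5][n:4](C)[c:8](S(C)(=O)=O)[n:2]1`.

As drawn, from left to right, this step is a 1,3-dipolar cycloaddition of a nitrile imine to a cyano group.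

The product, `COC[c:6]1[n:2][c:8](S(C)(=O)=O)[n:4](C)[n:5]1`, holds a five-membered ring. Walking round it, one meets C6, N5, N4, C8 and N2, and then C6 again. Two bonds form, C6-N2 and N4-C8. The methoxymethyl group stays on C6, the methyl group on N4 and the methylsulfonyl group on C8. The atoms C6, N5, N2 and C8 stand in triple bonds at the reactant end, and in the ring each of them is joined to two ring neighbours.

A drawing carries no energies and no distances, and a sceptic asks for the terms of any number in advance. The setting, unless another is named: electronic energy, B3LYP-D3(BJ)/def2-SVP, the gas phase, with a barrier measured from the complex of the two partners. By bond order is meant the Wiberg bond order in the IAO basis, by charge the IAO charge.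

With the terms fixed, the atoms come under scrutiny. Where does the transition state lie? The transition state comes at 27% of the stretch of the path in which the bonds change. How far apart stand C6 and N2 there, and N4 and C8, and at what energy? Once 27% of the stretch of the path in which the bonds change lies behind, the electronic energy at B3LYP-D3(BJ)/def2-SVP in the gas phase has come to 3.3 kcal/mol above the complex of the two partners; C6-N2 measures 2.46 Å (bond order 0.15), N4-C8 measures 2.10 Å (0.27).

How high is the barrier itself? The calculation gives a 3.3 kcal/mol barrier at B3LYP-D3(BJ)/def2-SVP in the gas phase, in electronic energy, above the complex of the two partners. A second opinion stands beside it: a 4.7 kcal/mol barrier at ωB97M-V/def2-TZVP//B3LYP-D3(BJ)/def2-SVP in the gas phase, in electronic energy, above the complex of the two partners.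

A per cent of the stretch is one yardstick, and a doubter wants another. How far have the two forming bonds changed in bond order at the transition state? The two forming bonds have made 14% of their change in bond order at the transition state, on average: by that measure (under 40% early, over 60% late) it is early; where it lies on the way, in per cent of the stretch, is another measure. The path runs in one stage.

The same two pairs of atoms deserve a second look. What do C6-N2 and N4-C8 measure beyond the summit? Once 75% of the stretch of the path in which the bonds change lies behind, the electronic energy at B3LYP-D3(BJ)/def2-SVP in the gas phase has come to 30.2 kcal/mol below the complex of the two partners; C6-N2 measures 1.85 Å (bond order 0.81), N4-C8 measures 1.53 Å (0.98).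

The point at 75% of that stretch is not the path's end: its energy stands 54.6 kcal/mol above the minimum at the product end of the path. For the whole step, the calculation finds a reaction energy of -84.8 kcal/mol at B3LYP-D3(BJ)/def2-SVP in the gas phase, in electronic energy, between the minima at the two ends of the path.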